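Let us start with what the forecaster could see and what it could not. It had the two drawn molecules, the product, and the list of bonds that change. It had no energy, no length and no charge from any calculation. We put the same drawings on the board: partner A is `[O-:7][N+:8]#[C:5]C(F)(F)F`, which bears C5, O7 and N8, and partner B is `C/[CH:3]=[CH:4]\OC`, which bears C3 and C4. In partner A the trifluoromethyl group stands on C5, and C5, N8 and O7 follow one another in a row, with a formal positive charge on N8 and a formal negative charge on O7. In partner B the methoxy group stands on C4 and a methyl group on C3, and the two are cis across the double bond. In the product, `CO[C@@H:4]1[O:7][N:8]=[C:5](C(F)(F)F)[C@@H:3]1C`, C5-C3 is a new bond and O7-C4 is a new bond, so a ring closes that holds one oxygen and one nitrogen.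

Now the reasoning from these drawings alone. The forecaster reasoned that the trifluoromethyl group would make partner A a good acceptor of electrons, and that the methoxy group would raise the filled orbital of partner B. It reasoned that such a pairing should bring the barrier under that of an unactivated pair. The forecaster thought that the cis substitution would add something back to the cost. For the geometry, the forecaster argued that the carbon-carbon contact would join the two centres with the greatest orbital weight, and that this bond should therefore be the shorter of the two at the saddle point. The carbon-oxygen contact was expected to be the longer one, since the forecaster pictured positive character at the carbon next to the methoxy group. With both contacts still long, the forecaster expected a transition state close to the reactants.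

We turn to the computed saddle point, where the reacting atoms form a ring of five atoms, and we take the geometry one bond at a time. The optimised structure has C5-C3 at 2.24 Å at the transition state, to be set beside C5-C3 at 1.51 Å at the product end of the path. The blind forecast of 2.15 Å for C5-C3 at the transition state is 0.09 Å shorter than the calculated value and counts as a hit. The other contact is found with O7-C4 at 2.73 Å, and the ring in the end shows O7-C4 at 1.45 Å at the product end of the path. On this second distance, the blind forecast of 2.45 Å for O7-C4 at the transition state is 0.28 Å shorter than the calculated value.

Lengths are one way of asking how far the bonds have come; bond orders are another. A word on terms before we use them: by bond order is meant the Wiberg bond order in the IAO basis, by charge the IAO charge, at B3LYP-D3(BJ)/def2-SVP. In these terms C5-C3 has made 27% of its change in bond order at the transition state, and O7-C4 has made 13% of its change in bond order. Over the pair, the two forming bonds have made 20% of their change in bond order on average. As for the sequence, along the path O7-C4 lags behind C5-C3, and the path has a single stage. Where on the path does the saddle point stand? The blind forecast that the transition state would be early holds: this is an early transition state.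

What passes between the two molecules at this point? In the calculation partner B has given up 0.18 e of charge at the transition state, and on the orbital side the gap from the HOMO of partner B to the LUMO of partner A at B3LYP-D3(BJ)/def2-SVP, 4.9 eV, is smaller than the gap from the HOMO of partner A to the LUMO of partner B at B3LYP-D3(BJ)/def2-SVP, 9.2 eV.

That leaves the height of the climb, and here we need a convention: barriers are counted from the complex of the two partners; unless something else is named they are given in electronic energy, in the gas phase, at ωB97M-V/def2-TZVP//B3LYP-D3(BJ)/def2-SVP. The end of the path lies at a reaction energy of -57.8 kcal/mol in electronic energy between the minima at the two ends of the path at ωB97M-V/def2-TZVP//B3LYP-D3(BJ)/def2-SVP in the gas phase. For the climb itself the calculation gives a barrier in electronic energy above the complex of the two partners at ωB97M-V/def2-TZVP//B3LYP-D3(BJ)/def2-SVP in the gas phase that comes to 12.4 kcal/mol. Set against that value, the blind forecast of 12.0 kcal/mol for the barrier in electronic energy above the complex of the two partners at ωB97M-V/def2-TZVP//B3LYP-D3(BJ)/def2-SVP in the gas phase lies 0.4 kcal/mol under the calculated value and counts as a hit.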